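The forecaster thought first of a four-centre exchange on seeing `C=[C:4](C)[O:5][CH2:6][O:7]C` set beside `[O:5]=[CH2:6]` and `C=[C:4](C)[O:7]C`. As drawn, the reactant joins C4 to O5, O5 to C6 and C6 to O7, and O7 carries a methyl group. In the products O7 is bonded to C4, while O5 and C6 make up the small carbonyl fragment. C4-O7 forms, C4-O5 breaks and C6-O7 breaks, and the reacting atoms form a ring of four atoms at the saddle point.

The forecaster reasoned that substitution at a doubly bonded carbon such as C4 would be awkward by either available mode of attack. It reasoned that a closed-shell neutral molecule should pay heavily for an exchange of this kind. Some relief was expected from the lone pair on O5, which the forecaster pictured as pushing O7 off C6. The forecaster judged that the charge separation implied by this push would be costly for a molecule without surroundings. It argued as well that the double bond next to C4 would not welcome an incoming oxygen. From these points the forecaster concluded that the barrier should be very high for a thermal step.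

On geometry, the forecaster expected C6-O7 to be strongly stretched as the departing fragment took on its flat form. O7 was expected to be only partly bonded to C4, and the small ring was thought to keep the two atoms close. With both breaking bonds expected to be elongated and the new bond expected to be partly made, the forecaster judged that the transition state would be central.

The RGD1 data set gives the saddle point and the energies: electronic energies at B3LYP-D3/TZVP in the gas phase, each side as the set optimised it, each molecule on its own. Ours, on the set's geometries, are the bond orders (Wiberg, IAO basis) and the IAO charges, at B3LYP-D3(BJ)/def2-SVP. The set assigned the saddle point to this reaction with a trained classifier, and it reports no path followed from it at a DFT level.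

The geometry comes before the energies. For the new bond, the optimised saddle point has a C4-O7 distance of 1.99 Å at the transition state. On this contact: the forecast of 1.85 Å for C4-O7 was 0.14 Å too short, which counts as a hit. The bond from C4 to the leaving oxygen can be set beside it: C4-O7 at the transition state, 1.99 Å, and C4-O5, 2.01 Å, are about the same. The third side of the ring is the acetal bond to the methoxy oxygen, for which the structure shows a C6-O7 distance of 1.62 Å at the transition state. The forecast of 2.00 Å for C6-O7 was 0.38 Å too long.

The bond orders describe the same picture in another measure. At C4 they come out as a C4-O7 bond order of 0.38 and a C4-O5 bond order of 0.35, and at C6 as a C6-O7 bond order of 0.67 and a C6-O5 bond order of 1.29. Expressed as shares of each bond's change, C4-O7 has made 36% of its change in bond order, C4-O5 has made 65% of its change in bond order, and C6-O7 has made 32% of its change in bond order. Between the two bonds at C4, at the transition state, C4-O5 is further along than C4-O7. Between the two breaking bonds, at the transition state, C4-O5 is further along than C6-O7. Over the ring as a whole, the three forming and breaking bonds have made 44% of their change in bond order on average at the transition state. As to where that places the saddle point between the two sides, the blind forecast that the transition state would be central holds: the saddle point is central.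

The energies remain. The two sides differ by a reaction energy that comes to 17.8 kcal/mol. For the back reaction the data set implies a 76.8 kcal/mol reverse barrier above the separate products. In the forward direction the calculation finds a barrier of 94.6 kcal/mol above the reactant. Against that figure, the blind forecast of 80.0 kcal/mol for the barrier was 14.6 kcal/mol too low.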